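What could the forecaster see, and what could it not? It had the drawn structures and the list of bonds that change, and it had no number from any calculation. The step as drawn is `COC(=O)[C:9]1=[C:2](OC(C)=O)[CH2:6][N:8]=[N:4][CH2:7]1>>COC(=O)[C:9]([C:2](OC(C)=O)=[CH2:6])=[CH2:7].[N:8]#[N:4]`. The step drawn here, read from left to right, is a retro-Diels-Alder loss of dinitrogen from a 3,6-dihydropyridazine to a diene.

What can be read off the drawing? The ring has six atoms: C9, C2, C6, N8, N4 and C7. C2 carries the acetoxy group and C9 carries the methyl ester. C6-N8 and C7-N4 break. C6-C2 and C9-C7 rise to double bonds, and C2-C9 drops to a single bond. N4-N8 ends as the triple bond of dinitrogen.

From this much the forecaster reasoned toward three things. It argued that a step with so large a driving force should have a transition state resembling the reactant, and so an early one. The forecaster thought the oxygen donor on C2 would push electron density toward that carbon, which is probably mistaken, since such a donor enriches the far alkene carbon, C9. It reasoned that the supposed push toward C2 should weaken the bond to the neighbouring methylene, so C6-N8 should stretch a little further than C7-N4. The forecaster assumed that both substituents would lower the barrier, compared with an unsubstituted ring, by stabilizing the emerging diene. It guessed a height for the barrier on that reasoning.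

Each of these claims needs a test, and the test needs a saddle point. Is there one saddle point between the two ends, or several? The path has a single stage, and its saddle point has a single imaginary frequency of 467i cm-1. What moves in that mode? C6-N8 makes up 56% of the stretching of the two breaking bonds in the imaginary mode, and C7-N4 makes up 44% of the stretching of the two breaking bonds in the imaginary mode.

Lengths need a starting value before they can be judged. The starting ring has C6-N8 at 1.51 Å at the reactant end of the path and C7-N4 at 1.50 Å.

What length does C6-N8 reach at the saddle point? The optimised structure has C6-N8 at 1.96 Å at the transition state. The forecast of 2.10 Å for C6-N8 came out 0.14 Å too long, which counts as a hit.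

And the partner bond? Here the same structure has C7-N4 at 1.71 Å. The forecast of 2.02 Å for C7-N4 came out 0.31 Å too long. Set side by side, C6-N8 at the transition state, 1.96 Å, is longer than C7-N4, 1.71 Å.

A length alone leaves open how much of a bond remains, and answering that takes a definition. The charges are IAO charges and the bond orders are of Wiberg's kind, in the IAO basis, at B3LYP-D3(BJ)/def2-SVP. For the two breaking bonds the calculation has C6-N8 with a bond order of 0.51 at the transition state and C7-N4 with a bond order of 0.67. What of the other bonds on the list? The carbon chain shows C6-C2 with a bond order of 1.32, C9-C7 with a bond order of 1.20 and C2-C9 with a bond order of 1.42. The nitrogen pair shows N4-N8 with a bond order of 2.37.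

How far along does that put each breaking bond? C6-N8 has made 46% of its change in bond order, and C7-N4 has made 31% of its change in bond order. On average the two breaking bonds stand at 38% of their change in bond order, with a synchronicity of 0.80 at the transition state. The blind forecast that the transition state would be early holds: the transition state is early.

Energies come next, and any energy needs a convention: unless something else is named, an energy here is an electronic energy with zero-point energy at ωB97M-V/def2-TZVP on geometries from B3LYP-D3(BJ)/def2-SVP in the gas phase, and a barrier is counted from the minimum at the reactant end of the path. What does the whole step come to? The computed path has a reaction energy in electronic energy with zero-point energy between the minima at the two ends of the path at ωB97M-V/def2-TZVP//B3LYP-D3(BJ)/def2-SVP in the gas phase that comes to -39.7 kcal/mol.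

Does a surrounding medium count for the climb? For toluene the answer runs: going from the gas phase to the SMD (solvation model based on density) continuum model of toluene at B3LYP-D3(BJ)/def2-SVP, in electronic energy, raises the barrier, counted from the reactant at its lowest located minimum, by 1.5 kcal/mol. For acetonitrile it runs: going from the gas phase to the SMD (solvation model based on density) continuum model of acetonitrile at B3LYP-D3(BJ)/def2-SVP, in electronic energy, raises the barrier, counted from the reactant at its lowest located minimum, by 2.3 kcal/mol.

That leaves the height itself, and how much of it hangs on the choice of functional. With the saddle point and the minima on both sides kept as optimised at B3LYP-D3(BJ)/def2-SVP, the barrier in electronic energy with zero-point energy above the minimum at the reactant end of the path in the gas phase comes to 7.9 kcal/mol at B3LYP-D3(BJ)/def2-SVP, 9.5 kcal/mol at M06-2X/def2-TZVP, 11.9 kcal/mol at ωB97X-D/6-311+G(d,p), 11.9 kcal/mol at ωB97X-D/def2-TZVP and 10.8 kcal/mol at ωB97M-V/def2-TZVP. The blind forecast of 29.0 kcal/mol for the barrier in electronic energy with zero-point energy above the minimum at the reactant end of the path at ωB97M-V/def2-TZVP//B3LYP-D3(BJ)/def2-SVP in the gas phase came out 18.2 kcal/mol too high.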